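`O=C(O)O[C-:7]=[NH2+:2].[H][H]`

Two bonds have to be made, C7-Ha and C7-Hb, and one has to be broken, Ha-Hb. The whole change reads `O=C(O)O[C-:7]=[NH2+:2].[H][H]>>O=C(O)O[CH2:7][NH2:2]`.

What do the structures show? In `O=C(O)O[C-:7]=[NH2+:2]` the carbon C7 carries a formal negative charge and has two neighbours: the oxygen of the carbonic acid group and the nitrogen N2, which carries the formal positive charge and two hydrogens. The partner is `[H][H]`. In the product `O=C(O)O[CH2:7][NH2:2]` the carbon C7 holds both Ha and Hb, and neither C7 nor N2 bears a formal charge. The bond C7-N2, drawn double in the reactant, drops to a single bond.

Which atoms make up the ring at the transition state? C7, Ha and Hb form a ring of three atoms there, and the changing bond C7-N2 lies outside it.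

Three things are open. Where on the path does the transition state lie? How do the two new bonds to C7 compare there, and how does the bond between the hydrogens stand beside them? How high is the barrier?

Two conventions come in at this point, one for the energies and one for the bonds. For the energies, unless something else is named, an energy here is an electronic energy at B3LYP-D3(BJ)/def2-SVP in the gas phase, and a barrier is counted from the complex of the two partners. For the bonds, by bond order is meant the Wiberg bond order in the IAO basis, by charge the IAO charge.

Does the path have one stage or several? In the calculation, along the path the bonds change in one stage.

Now to the path itself, starting at a point on the reactant side of the summit. What there is to look at is the triangle of C7, Ha and Hb: the distance of each hydrogen from the carbon, and what holds the two hydrogens to each other. The computed path shows that at 52% of the stretch of the path in which the bonds change the electronic energy at B3LYP-D3(BJ)/def2-SVP in the gas phase is 24.4 kcal/mol above the complex of the two partners, with C7-Ha at 1.30 Å (bond order 0.47), C7-Hb at 1.97 Å (0.36), Ha-Hb at 0.93 Å (0.48).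

Where does the transition state lie? Going on toward the product, the transition state lies at 64% of the stretch of the path in which the bonds change. By another reading, judged by how far the bond changes have come, the transition state is late.

How do the three bonds stand there? For the two new bonds, at the transition state, C7-Hb is less advanced than C7-Ha. For the bond between the hydrogens, at the transition state, Ha-Hb and C7-Ha are about equally far along, and Ha-Hb is further along than C7-Hb at the transition state.

How high is the summit? The path's own level yields a barrier in electronic energy above the complex of the two partners at B3LYP-D3(BJ)/def2-SVP in the gas phase that comes to 28.3 kcal/mol. A second level on the same geometry yields a barrier in electronic energy above the complex of the two partners at ωB97M-V/def2-TZVP//B3LYP-D3(BJ)/def2-SVP in the gas phase that comes to 35.9 kcal/mol.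

What remains to be looked at beyond the summit? The same triangle again, on the product side: the distance of Hb from C7, and the bond order left between Ha and Hb. There, at 77% of the stretch of the path in which the bonds change the electronic energy at B3LYP-D3(BJ)/def2-SVP in the gas phase is 22.2 kcal/mol above the complex of the two partners, with C7-Ha at 1.10 Å (bond order 0.85), C7-Hb at 1.76 Å (0.65), Ha-Hb at 1.37 Å (0.07).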